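How much bond making has really happened by the time these two molecules reach their saddle point? A sceptic starts from the drawing and asks what it can and cannot settle. The reaction as drawn is `COC[C:1]#[N+:6][CH2-:2].C/[N:4]=[CH:7]/CC(F)(F)F>>COC[C:1]1=[N:6][CH2:2][N:4](C)[C@@H:7]1CC(F)(F)F`. As drawn, from left to right, this step is a 1,3-dipolar cycloaddition of a nitrile ylide to an imine. Partner A is `[CH2-:2][N+:6]#[C:1]COC`, which bears C1, C2 and N6, and partner B is `C/[N:4]=[CH:7]/CC(F)(F)F`, which bears N4 and C7.

Now read the atoms. C1 carries a methoxymethyl group and is triply bonded to N6, which bears a formal positive charge. C2 is a methylene end with a formal negative charge. In the other molecule, N4 carries a methyl group, and C7 carries a methylene that ends in a trifluoromethyl group. The drawn product holds a five-membered ring. To get there, C1-C7 forms and C2-N4 forms, while C7-N4 drops to a single bond and C1-N6 drops to a double bond.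

The drawing gives the two ends and nothing between them. What has to be known is the geometry at the saddle point, so begin with distance. The optimised structure there has C1-C7 at 2.32 Å and C2-N4 at 2.30 Å at the transition state. The yardstick is C1-C7 measuring 1.54 Å at the product end of the path, with C2-N4 measuring 1.47 Å.

Distance alone leaves open how much bonding exists, and that question needs a definition: charges are IAO charges and bond orders are Wiberg bond orders in the IAO basis, at B3LYP-D3(BJ)/def2-SVP. C1-C7 has covered 30% of the way to its product bond order at the transition state, and C2-N4 has covered 26% of the way to its product bond order. The bond order of C1-C7 at the transition state, 0.30, and that of C2-N4, 0.26, are about the same. For the pair, the calculation has a synchronicity of 0.93 at the transition state. What of the bonds already present in the partners? Here the structure carries a bond order of 1.63 for C7-N4 at the transition state, next to a bond order of 1.49 for C2-N6.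

So where between reactant and product does this point lie? This is an early transition state, and the path runs in one stage.

Which partner gives electrons on the way there? Partner A has given up 0.15 e of charge at the transition state, and partner B has taken up 0.15 e of charge at the transition state.

What does it cost to bend each partner into this shape? Any answer in energy needs its convention stated: unless something else is named, barriers are counted from the complex of the two partners and given in electronic energy, in the gas phase, at ωB97M-V/def2-TZVP//B3LYP-D3(BJ)/def2-SVP. In the calculation, the electronic distortion energy of partner B at B3LYP-D3(BJ)/def2-SVP in the gas phase, 8.2 kcal/mol, is smaller than that of partner A, 13.7 kcal/mol. Set against that cost stands an electronic interaction energy of -20.1 kcal/mol between the two distorted partners at the transition state at B3LYP-D3(BJ)/def2-SVP in the gas phase.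

How high, then, is the pass itself? The computed answer is a 12.1 kcal/mol barrier above the complex of the two partners, in electronic energy at ωB97M-V/def2-TZVP//B3LYP-D3(BJ)/def2-SVP in the gas phase.

And where does the step end? Beyond the pass comes a -55.9 kcal/mol reaction energy between the minima at the two ends of the path, in electronic energy at ωB97M-V/def2-TZVP//B3LYP-D3(BJ)/def2-SVP in the gas phase.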